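I look at what was drawn: `[CH2:1]=[NH+:6][CH2-:4].CC[C:5](C)=[CH2:9]>>CC[C@:5]1(C)[CH2:4][NH:6][CH2:1][CH2:9]1`. The forecaster judged the left-hand species to be an unstabilized, high-lying dipole. It reasoned that a dipole with no withdrawing group on its termini should be very reactive.

I pin down the structures before going on. As drawn, from left to right, this step is a 1,3-dipolar cycloaddition of an azomethine ylide to an alkene. Partner A is `[CH2:1]=[NH+:6][CH2-:4]`, which bears C1, C4 and N6, and partner B is `[CH2:9]=[C:5](C)CC`, which bears C5 and C9. In partner A, N6 stands between the two carbons and carries the positive charge. C1 is double-bonded to N6, and C4 carries the negative charge. In partner B, C5 and C9 share the double bond, and C9 is a terminal methylene. Which bonds must form? C1 meets C9, and C4 meets C5. That makes two new bonds, C1-C9 and C4-C5. C1-N6 and C9-C5 each drop to a single bond. The product ring has five atoms: C1, C9, C5, C4 and N6.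

Back to the reasoning on the other partner. The forecaster thought the alkene would add only a small electronic push, with two alkyl groups on C5 and no acceptor. The forecaster concluded that the barrier would be low but would not vanish.

Now the two new bonds. C5 carries a methyl and an ethyl group, and it becomes a quaternary centre in the product. The forecaster reasoned that bond formation at such a carbon should be slower. It expected C4-C5 to be noticeably longer than C1-C9 at the transition state, with the terminal methylene C9 meeting C1 freely.

One question is left, the position of the saddle point on the path. The forecaster reasoned that so reactive a dipole and so exothermic a closure should put the transition state early.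

I stop the forecast there and turn to the calculation. The level is ωB97M-V/def2-TZVP//B3LYP-D3(BJ)/def2-SVP in the gas phase, the energies are given in electronic energy and a barrier is counted from the separated molecules, unless something else is named. I take the two ends of the path before the hill between them. The calculation has a reaction energy of -70.4 kcal/mol in electronic energy between the separate, relaxed molecules of the two sides at ωB97M-V/def2-TZVP//B3LYP-D3(BJ)/def2-SVP in the gas phase.

How high is the hill? On the geometries optimised at B3LYP-D3(BJ)/def2-SVP, the saddle point's and those of the minima on both sides, the barrier in electronic energy above the separated molecules in the gas phase comes to 6.9 kcal/mol at B3LYP/6-31G(d), 2.3 kcal/mol at ωB97X-D/def2-SVP and 3.3 kcal/mol at ωB97M-V/def2-TZVP. The blind forecast of 11.0 kcal/mol for the barrier in electronic energy above the separated molecules at ωB97M-V/def2-TZVP//B3LYP-D3(BJ)/def2-SVP in the gas phase lies 7.7 kcal/mol over the calculated value.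

What does the saddle point cost each partner? I split it into its two pieces and look at each one alone. The electronic distortion energy of partner A at B3LYP-D3(BJ)/def2-SVP in the gas phase, 6.0 kcal/mol, and that of partner B, 6.1 kcal/mol, are about the same. Against this I set an electronic interaction energy of -11.2 kcal/mol between the two distorted partners at the transition state at B3LYP-D3(BJ)/def2-SVP in the gas phase.

Now the geometry of the saddle point, one new bond at a time. The optimised structure has C1-C9 at 2.50 Å at the transition state. The forecast of 2.22 Å for C1-C9 is 0.28 Å shorter than the calculated value. The second new bond stands at C4-C5 at 2.47 Å. The forecast of 2.48 Å for C4-C5 is 0.01 Å longer than the calculated value and counts as a hit. I put the pair side by side. C1-C9 at the transition state, 2.50 Å, and C4-C5, 2.47 Å, are about the same. For scale, I set beside them C1-C9 at 1.56 Å at the product end of the path and C4-C5 at 1.56 Å.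

Distances are one measure of a bond. I want the electrons as well. The bond orders are of Wiberg's kind, in the IAO basis and the charges are IAO charges, at B3LYP-D3(BJ)/def2-SVP. I begin with the new bonds. The bond order of C1-C9 at the transition state, 0.25, and that of C4-C5, 0.24, are about the same. Inside the partners, the saddle point has C1-N6 with a bond order of 1.35 at the transition state, C9-C5 with a bond order of 1.65 and N6-C4 with a bond order of 1.34.

Next come the two carbons of partner A that take part in the new bonds, each beside its own starting value. For the carbon on the double-bond side, I set a charge of -0.38 e on C1 at the reactant end of the path beside a charge of -0.29 e on C1 at the transition state. For the other one, I set a charge of -0.39 e on C4 at the reactant end of the path beside a charge of -0.30 e on C4 at the transition state.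

How far have the new bonds come by the saddle point? C1-C9 has made 26% of its change in bond order. C4-C5 has made 25% of its change in bond order. C1-C9 and C4-C5 are about equally far along at the transition state. Their balance comes out as a synchronicity of 0.98 at the transition state. And the path as a whole? The path has a single stage. Along the path C1-C9 and C4-C5 change together. One figure remains for the position of the saddle point. The two forming bonds have made 25% of their change in bond order on average at the transition state. The blind forecast that the transition state would be early holds: the saddle point is early.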